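Before trusting anything else, look at what sits on the reacting atoms in `COC(=O)[C@@H]1[C@@H]([N+](=O)[O-])[C@H:7]2[CH:6]=[N:9][C@:4]1(C)[N:2]=[N:5]2>>COC(=O)[C@@H]1[C@@H]([N+](=O)[O-])[CH:7]=[CH:6][N:9]=[C:4]1C.[N:5]#[N:2]`. C4 carries a methyl group and is bonded to N9 and to the ring carbon that bears the ester group. C7 carries one hydrogen and is bonded to C6 and to the ring carbon that bears the nitro group. The two ends of the azo bridge are plainly different.

As drawn, from left to right, this step is a retro-Diels-Alder loss of dinitrogen from the bicyclic adduct of an azine and an alkene.

What must change? C4-N2 and N5-C7 must break, and N2 and N5 leave as dinitrogen, with N2-N5 rising to a triple bond. In the ring left behind, C4-N9 rises to a double bond. C7-C6 rises to a double bond as well, and C6-N9 drops to a single bond.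

Which end gives way more readily, and at what cost? The forecaster reasoned that the lone pair on N9 could help C4 as C4-N2 stretches. It argued that the nitro group beside C7 should disfavour electron deficiency at C7. The forecaster concluded that C4-N2 should be further along than N5-C7 at the transition state, and that C4-N2 should be the longer of the two there. The forecaster judged that a strongly downhill loss of dinitrogen should lower the barrier, but it thought that breaking ordinary sigma bonds and rehybridizing two ring carbons would still cost energy.

All of that needs testing, and geometry comes first. The optimised transition state has 1.79 Å for C4-N2 and 1.83 Å for N5-C7 at the transition state.

The forecast of 2.20 Å for C4-N2 was 0.41 Å too long.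

The forecast of 1.90 Å for N5-C7 was 0.07 Å too long, which counts as a hit.

A second measure is needed, one that reaches beyond distance. By bond order is meant the Wiberg bond order in the IAO basis, by charge the IAO charge, at B3LYP-D3(BJ)/def2-SVP. How far has each breaking bond gone by that measure? C4-N2 has made 35% of its change in bond order at the transition state, and N5-C7 has made 37% of its change in bond order.

As to the ordering of the two bonds, the blind forecast that C4-N2 would be further along than N5-C7 at the transition state does not hold: at the transition state, N5-C7 and C4-N2 are about equally far along.

Does that balance last along the whole path, or is it true of one point only? Along the path N5-C7 and C4-N2 change together, and the path has a single stage. The saddle point itself has a single imaginary frequency of 478i cm-1.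

Where between reactant and products does this point lie? The two breaking bonds have made 36% of their change in bond order on average at the transition state, and the transition state is early. The bonds of the ring give the same kind of check, and at this point the structure has C4-N9 with a bond order of 1.23 at the transition state, C7-C6 with a bond order of 1.22 and C6-N9 with a bond order of 1.61.

Only now can the height be asked about, and its terms must be fixed. Here, unless something else is named, an energy here is an electronic energy at ωB97M-V/def2-TZVP on geometries from B3LYP-D3(BJ)/def2-SVP in the gas phase, and a barrier is counted from the reactant at its lowest located minimum. The calculation gives a barrier of 9.6 kcal/mol in electronic energy above the reactant at its lowest located minimum at ωB97M-V/def2-TZVP//B3LYP-D3(BJ)/def2-SVP in the gas phase.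

The blind forecast of 31.0 kcal/mol for the barrier in electronic energy above the reactant at its lowest located minimum at ωB97M-V/def2-TZVP//B3LYP-D3(BJ)/def2-SVP in the gas phase was 21.4 kcal/mol too high.

Where, finally, does the step end? Its end point comes at a reaction energy of -36.9 kcal/mol in electronic energy between the separate, relaxed molecules of the two sides at ωB97M-V/def2-TZVP//B3LYP-D3(BJ)/def2-SVP in the gas phase.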